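`CC(=O)N/[CH:5]=[CH:9]/[O:6][CH2:4]/[CH:1]=[CH:7]\C`

I start with the ring of atoms in which the bonds change. Going round: C5, C9, O6, C4, C1, C7, and from C7 across to C5. In the reactant `CC(=O)N/[CH:5]=[CH:9]/[O:6][CH2:4]/[CH:1]=[CH:7]\C` that chain is open between its two ends. C5 carries the acetamide nitrogen. C7 carries a methyl group. O6 links C9 to the methylene carbon C4.

Now I move the bonds. C5-C7 forms. O6-C4 breaks. C9-O6 rises to a double bond, which gives the aldehyde. C4-C1 rises to a double bond, which gives the terminal vinyl group. C5-C9 drops to a single bond. C1-C7 drops to a single bond. I land on `CC(=O)N[C@@H:5]([C@H:7](C)[CH:1]=[CH2:4])[CH:9]=[O:6]`. One bond forms, one breaks, all in the same step. C5 and C7 both become stereocentres.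

At the saddle point the reacting atoms form a ring of six, and its shape is a boat. I commit to that and move on.

What do I want to know next? How high is the barrier of this step? And what does each level make of it? I fix the convention: the level is B3LYP-D3(BJ)/def2-SVP in the gas phase and the energies are given in electronic energy, unless something else is named; a barrier is counted from the reactant at its lowest located minimum. The saddle point and the minima on both sides were optimised there, and every other level is a single point on those structures.

The home value is a 27.5 kcal/mol barrier in electronic energy above the reactant at its lowest located minimum at B3LYP-D3(BJ)/def2-SVP in the gas phase. Next I take away the dispersion correction and keep the basis set, and the calculation gives a 30.0 kcal/mol barrier in electronic energy above the reactant at its lowest located minimum at B3LYP/def2-SVP//B3LYP-D3(BJ)/def2-SVP in the gas phase. With the other small basis set I get a 28.9 kcal/mol barrier in electronic energy above the reactant at its lowest located minimum at B3LYP/6-31G(d)//B3LYP-D3(BJ)/def2-SVP in the gas phase. The remaining level returns a 34.2 kcal/mol barrier in electronic energy above the reactant at its lowest located minimum at ωB97X-D/def2-TZVP//B3LYP-D3(BJ)/def2-SVP in the gas phase.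

The reaction energies come next. At home the step has a reaction energy in electronic energy between the separate, relaxed molecules of the two sides at B3LYP-D3(BJ)/def2-SVP in the gas phase that comes to -15.4 kcal/mol. The remaining level yields a reaction energy in electronic energy between the separate, relaxed molecules of the two sides at ωB97X-D/def2-TZVP//B3LYP-D3(BJ)/def2-SVP in the gas phase that comes to -18.4 kcal/mol.

Now the shifts against the home level, same order. As for dispersion, at B3LYP-D3(BJ)/def2-SVP, in electronic energy, the D3(BJ) dispersion term lowers the barrier, counted from the reactant at its lowest located minimum, by 2.5 kcal/mol. Then going from B3LYP-D3(BJ)/def2-SVP to B3LYP/6-31G(d)//B3LYP-D3(BJ)/def2-SVP, in electronic energy in the gas phase, raises the barrier, counted from the reactant at its lowest located minimum, by 1.4 kcal/mol. Finally, going from B3LYP-D3(BJ)/def2-SVP to ωB97X-D/def2-TZVP//B3LYP-D3(BJ)/def2-SVP, in electronic energy in the gas phase, raises the barrier, counted from the reactant at its lowest located minimum, by 6.7 kcal/mol.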